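The bonds to be made and broken are read off the reaction as drawn: `C/[N:3]=[N+:6](\C)[N-:9]C(=O)C(F)(F)F.N#CC[CH:4]=[CH2:8]>>C[N:3]1[N:6](C)[N:9](C(=O)C(F)(F)F)[C@@H:4](CC#N)[CH2:8]1`. As drawn, from left to right, this step is a 1,3-dipolar cycloaddition of an azimine to an alkene. The azimine is an open chain of three nitrogen atoms. N3 carries a methyl group and is joined by a double bond to N6, which carries another methyl group and the formal positive charge. N6 is singly bonded to N9, which holds the formal negative charge. N9 also bears a trifluoroacetyl group through its carbonyl carbon, and that carbon is attached to a trifluoromethyl group. The other molecule is a terminal alkene. C8 is its methylene end, and C4 carries one hydrogen and a cyanomethyl group, in which one methylene carbon separates the cyano group from C4. N3-C8 forms between the nitrogen end of the chain that carries the methyl group and the methylene end of the alkene. N9-C4 forms between the acylated nitrogen end and the substituted alkene carbon. N3-N6 drops to a single bond, and C8-C4 drops to a single bond. The product is one molecule, a saturated ring of five atoms, three of them adjacent nitrogens and two of them adjacent carbons. Its formal charges are gone, and all three ring nitrogens are neutral. C4 is drawn as a stereocentre with one defined configuration, and C8 is a ring methylene. All energies are electronic energies in the gas phase; only the level of the energy changes: the geometries are those of B3LYP-D3(BJ)/def2-SVP; by reaction energy is meant the difference between the separate, relaxed molecules of the two sides. For this step the calculation gives a reaction energy of -47.3 kcal/mol at B3LYP-D3(BJ)/def2-SVP and of -36.1 kcal/mol at B3LYP-D3(BJ)/def2-TZVP; the shift is +11.2 kcal/mol. Among the 232 steps counted for this class, the shift has a median of +10.0 kcal/mol, eight of ten from +8.5 kcal/mol to +11.5 kcal/mol; this step is among those counted and lies inside that span. Given a further step of the class, the class's rule gives its reaction energy at B3LYP-D3(BJ)/def2-TZVP as the one at B3LYP-D3(BJ)/def2-SVP plus 10.0 kcal/mol; the margin is 1.5 kcal/mol, as far as that span reaches from the median; that margin is on the change of level alone. Worked on this step, -47.3 kcal/mol plus 10.0 kcal/mol makes -37.3 kcal/mol; the calculation at B3LYP-D3(BJ)/def2-TZVP has -36.1 kcal/mol, 1.2 kcal/mol away, inside the margin.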